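`[F:2][C:4][F:6].CC(C)(F)[C:8]#[CH:5]`

The carbene carbon C4 carries two fluorine atoms and no other substituent. In the alkyne, C5 is the terminal carbon and bears a hydrogen atom, while C8 bears a tertiary carbon that holds one fluorine atom and two methyl groups. The step as drawn is `[F:2][C:4][F:6].CC(C)(F)[C:8]#[CH:5]>>CC(C)(F)[C:8]1=[CH:5][C@@:4]1([F:2])[F:6]`. The step drawn here, read from left to right, is an addition of a singlet carbene to an alkyne (a cyclopropene forms). Two bonds form, C4-C5 and C4-C8, and both start from the carbene carbon. The drawn product has a three-membered ring that contains a double bond and a carbon with two fluorine atoms.

The forecaster reasoned that the lone pairs on the two fluorine atoms would stabilize the singlet carbene and make it a poor electrophile. The forecaster expected this to raise the barrier above those of more reactive carbenes. The forecaster argued that the fluorine next to C8 would withdraw electron density from C8 and make that carbon harder to reach. The empty p orbital on C4 should therefore approach C5 preferentially, so C4-C5 should develop first and C4-C8 should lag. The forecaster expected a single transition state and a continuous descent with no intermediate, which would make one stage. The forecaster reasoned that forming two sigma bonds from a high-energy carbene should release much energy, so the transition state should be early.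

Now the path itself. Barriers are counted from the complex of the two partners; unless something else is named they are given in electronic energy, in the gas phase, at B3LYP-D3(BJ)/def2-SVP. By bond order is meant the Wiberg bond order in the IAO basis, by charge the IAO charge. Where along the stretch of changing bonds does the transition state lie? The transition state comes at 40% of the stretch of the path in which the bonds change. The calculation gives a barrier in electronic energy above the complex of the two partners at ωB97M-V/def2-TZVP//B3LYP-D3(BJ)/def2-SVP in the gas phase that comes to 14.4 kcal/mol. The path itself carries a barrier in electronic energy above the complex of the two partners at B3LYP-D3(BJ)/def2-SVP in the gas phase that comes to 9.2 kcal/mol. The blind forecast of 12.0 kcal/mol for the barrier in electronic energy above the complex of the two partners at B3LYP-D3(BJ)/def2-SVP in the gas phase was 2.8 kcal/mol too high. The blind forecast that the transition state would be early holds: the two forming bonds have made 37% of their change in bond order at the transition state, on average: by that measure (under 40% early, over 60% late) it is early; where it lies on the way, in per cent of the stretch, is another measure.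

The bonds to watch are C4-C5 and C4-C8: at 49% of the stretch of the path in which the bonds change the electronic energy at B3LYP-D3(BJ)/def2-SVP in the gas phase is 8.0 kcal/mol above the complex of the two partners, with C4-C5 at 2.45 Å (bond order 0.48), C4-C8 at 1.80 Å (0.59). Then at 99% of that stretch the energy is -25.9 kcal/mol, with C4-C5 at 1.73 Å (bond order 0.87), C4-C8 at 1.41 Å (1.05). The point at 99% of that stretch is not the path's end: its energy stands 28.1 kcal/mol above the minimum at the product end of the path. The path has a reaction energy of -54.0 kcal/mol in electronic energy between the minima at the two ends of the path at B3LYP-D3(BJ)/def2-SVP in the gas phase.

At what point of the stretch does each forming bond reach the midpoint of its change? C4-C5 is half changed at 51% of the stretch of the path in which the bonds change, and C4-C8 is half changed at 45% of that stretch. On the sequence: the blind forecast that C4-C5 would change before C4-C8 along the path has the numbers leaning against it: they put C4-C8 ahead, though not by enough on every measure for a firm call. For the form of the path as a whole, the forecast that the path would run in one stage holds: the path has a single stage.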